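How high is the barrier to the one new bond in this step?

The drawing comes before anything else: `FC(c1ccc(cc1)S(n1n[c:7]c(c1)N(C[CH:5]=[CH2:2])C(=O)c1ncccc1)(=O)=O)(F)F>>O=S(c1ccc(C(F)(F)F)cc1)(=O)n1n[c:7]2[CH2:2][CH:5]CN(C(c3ccccn3)=O)c2c1`

In kind, the step is an attack of an aryl radical on an allyl group that closes a six-membered ring.

Reading the left side: C7 is the radical carbon, a member of the five-membered ring with two adjacent nitrogens. One neighbour of C7 is the ring nitrogen with no substituent; the other is the ring carbon that bears the amide nitrogen. The second ring nitrogen carries the sulfonyl group, and that group ends in a phenyl ring with a trifluoromethyl group para to the sulfur. The amide nitrogen has three partners: that ring carbon, the carbonyl with its pyridine ring, and the allyl group. A methylene links this nitrogen to C5, and C5 is double-bonded to the terminal C2.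

Now the bond changes. C2-C7 forms. C2-C5 becomes single. Nothing is drawn as breaking, and on the right side C5 carries the radical centre.

Two geometry questions. How far apart are C2 and C7 in the transition structure? And what has happened to the length of C2-C5 there?

The computed saddle point shows a C2-C7 length of 2.35 Å at the transition state, alongside C2-C5 measuring 1.34 Å in the transition structure. For comparison, the reactant has C2-C5 at 1.32 Å at the reactant end. The product has C2-C7 measuring 1.49 Å in the path's last minimum, alongside C2-C5 measuring 1.49 Å at the product end.

Now the cost. For the energies, gas-phase electronic energy is meant, counted from the minimum on the reactant side. The energies and geometries were produced by a neural network potential, OrbMol v2.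

How high is the transition state? The calculation gives a barrier of 3.7 kcal/mol. A single initial conformer underlies the barrier.

And where does the step finish? The product side comes with a reaction energy that comes to -43.8 kcal/mol from start to end of the path. The potential imitates ωB97M-V/def2-TZVPD.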